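What happens to the atoms of this allylic imidate when it rearranges, and how high is the barrier of the step?

Start with the groups on the reacting atoms in `Fc1cc(F)cc(/[CH:2]=[CH:7]/[CH2:9][O:5][C:3](C(Cl)(Cl)Cl)=[NH:6])c1>>Fc1cc(F)cc([C@@H:2]([NH:6][C:3](C(Cl)(Cl)Cl)=[O:5])[CH:7]=[CH2:9])c1`: C2 carries a difluorophenyl ring, with both fluorines meta to C2, and C3 carries a trichloromethyl group.

As drawn, from left to right, this step is a [3,3]-sigmatropic rearrangement of an allylic imidate to an amide (the Overman type).

In the reactant, C3 is double bonded to N6, which bears one hydrogen, and single bonded to O5. O5 is joined to the methylene carbon C9, C9 is joined to C7, and C7 stands in a double bond to C2, which bears one hydrogen. In the product, N6 links C3 to C2, O5 is the carbonyl oxygen on C3, and C7 and C9 make up a vinyl group on C2. C2 there has four different groups on it and is drawn as a stereocentre with one configuration.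

Between these two structures, N6-C2 forms and O5-C9 breaks. C3-O5 rises to a double bond and C9-C7 rises to a double bond. N6-C3 drops to a single bond and C7-C2 drops to a single bond. At the saddle point the reacting atoms C2, C7, C9, O5, C3 and N6 form a ring of six atoms, in a chair.

Barriers are heights above the reactant at its lowest located minimum; the structures are the gas-phase ones throughout, and a solvent model is laid on them in single-point calculations; the barriers told here are electronic energies, all at B3LYP-D3(BJ)/def2-SVP.

This step's barrier is 30.4 kcal/mol in the gas phase and 27.9 kcal/mol in a conductor-like polarizable continuum model of acetonitrile, a shift of -2.5 kcal/mol with the change of medium.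

Among the steps counted for the class, 395 in all, this change of medium moves the barrier by -1.9 kcal/mol in the median; -3.3 kcal/mol to -0.4 kcal/mol covers eight of ten steps; this step, itself counted, lies within that span.

With a further step of the class in view, the barrier in the conductor-like model of acetonitrile is estimated as the one in the gas phase less 1.9 kcal/mol, the margin being 1.5 kcal/mol, the farthest that the span runs from its median; the margin is as wide as the shift scatters in the class and says nothing of a model's accuracy; at 1.5 kcal/mol the margin is over half of the median's 1.9 kcal/mol: the rule says which way the barrier shifts rather than how far.

On the present step 30.4 kcal/mol less 1.9 kcal/mol comes out at 28.5 kcal/mol; the calculation in the conductor-like model of acetonitrile gives 27.9 kcal/mol; the two lie 0.6 kcal/mol apart, inside the margin; had nothing been taken off, 2.5 kcal/mol would lie between the two.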